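Which bonds change when this six-membered ring breaks up, how high is its barrier, and what do I allow for on a next step of its class?

Start with the drawing: `CC(=O)c1ccc([C@H:7]2[CH:2]=[CH:4][CH2:6][O:3][S@@:1]2=O)cc1>>CC(=O)c1ccc(/[CH:7]=[CH:2]/[CH:4]=[CH2:6])cc1.O=[S:1]=[O:3]`. C7 bears one hydrogen and a benzene ring, and that benzene ring carries an acetyl group para to C7. C7 is also bonded to S1 and to C2. S1 bears an unlabelled oxygen, double-bonded to it, and O3, which links S1 to the methylene carbon C6. C2 and C4 each bear one hydrogen and share a carbon-carbon double bond. The reactant's ring holds six atoms: C7, C2, C4, C6, O3 and S1.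

As drawn, from left to right, this step is a retro-hetero-Diels-Alder loss of sulfur dioxide from a sultine to a diene.

Two bonds break, C7-S1 and C6-O3, and these are the two links that hold the sulfur unit in the ring. The carbon chain that remains is open, and its bonding is new. C7-C2 rises to a double bond, C4-C6 rises to a double bond, and C2-C4 drops to a single bond. The organic product `[CH2:6]=[CH:4]/[CH:2]=[CH:7]/c1ccc(C(C)=O)cc1` is a chain of four carbons with its double bonds at the two ends: C7 bears the acetyl-substituted benzene ring and one hydrogen, C6 is a terminal methylene, and C7-C2 is drawn trans. On the sulfur side, O3-S1 rises to a double bond, and S1 leaves bearing two doubly bonded oxygens as `O=S=O`. At the saddle point the reacting atoms form a ring of six atoms, and its shape is exo.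

Both barriers are electronic energies in the gas phase, counted from the reactant at its lowest located minimum, on geometries from B3LYP-D3(BJ)/def2-SVP. At B3LYP/def2-SVP this step's barrier is 16.5 kcal/mol, at B3LYP-D3(BJ)/def2-SVP 17.3 kcal/mol: a move by +0.8 kcal/mol. Of its class 78 steps are computed alike: for them that move has a median of -0.6 kcal/mol, and eight of ten lie between -2.1 kcal/mol and +0.3 kcal/mol: this step lies over the upper end of that span. What to allow for on a next step of this class computed alike: 1.5 kcal/mol around the barrier at B3LYP/def2-SVP with the class's median added, as in eight of ten or more of these steps. Held against this step: the sum, 15.9 kcal/mol, lies 1.4 kcal/mol from the barrier at B3LYP-D3(BJ)/def2-SVP, 17.3 kcal/mol: inside the allowance.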